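Which of the three bonds that change has travelled furthest by the time the system crosses its saddle point? The step as drawn is `CC[C:3]#[CH:4].C[B:1](Cl)[Cl:7]>>CC/[C:3](=[CH:4]/[B:1](C)Cl)[Cl:7]`. The step drawn here, read from left to right, is a haloboration of an alkyne, boron and the halogen adding to one side over four centres. Partner A is `[CH:4]#[C:3]CC`, which bears C3 and C4, and partner B is `C[B:1](Cl)[Cl:7]`, which bears B1 and Cl7.

The structures set out the task. In partner A, a triple bond joins C3, which carries the ethyl group, to C4, which carries a hydrogen. In partner B, B1 carries a methyl group and two chlorine atoms, one of them Cl7. Two bonds form, C4-B1 and C3-Cl7, and one breaks, B1-Cl7. C4-C3 is drawn triple on the left and double on the right. The second chlorine and the methyl group stay on boron. Four atoms therefore form the reacting core, and Cl7 has to pass from boron to carbon. How far has each bond come at the saddle point, and which partner supplies electrons on the way there?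

By bond order is meant the Wiberg bond order in the IAO basis, by charge the IAO charge, at B3LYP-D3(BJ)/def2-SVP. The transition state, with a single imaginary frequency of 269i cm-1, has C4-B1 at 1.68 Å and C3-Cl7 at 2.48 Å and B1-Cl7 at 1.98 Å at the transition state. The ends of the path provide the reference lengths: C4-B1 at 1.55 Å and C3-Cl7 at 1.76 Å at the product end of the path, and B1-Cl7 at 1.77 Å at the reactant end of the path. Bond orders at the saddle point give a second measure, with C4-B1 with a bond order of 0.69 at the transition state, C3-Cl7 with a bond order of 0.22 and B1-Cl7 with a bond order of 0.76. Progress along each bond comes next: C4-B1 has made 64% of its change in bond order, C3-Cl7 has made 21% of its change in bond order, and B1-Cl7 has made 37% of its change in bond order. C4-B1 is further along than C3-Cl7 at the transition state, and at the transition state, C4-B1 is further along than B1-Cl7. Where does this point lie between the two ends? On average the three forming and breaking bonds stand at 41% of their change in bond order at the transition state, and the saddle point is central.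

Now the direction of electron flow. Partner A has given up 0.35 e of charge at the transition state, and partner B has taken up 0.35 e of charge at the transition state. The carbon receiving the chlorine has -0.02 e on C3 at the reactant end of the path and 0.22 e on C3 at the transition state. Cl7 itself has -0.07 e on Cl7 at the reactant end of the path and -0.23 e on Cl7 at the transition state.

Energies enter the account here, and the level is ωB97M-V/def2-TZVP//B3LYP-D3(BJ)/def2-SVP in the gas phase, the energies are given in electronic energy and a barrier is counted from the separated molecules, unless something else is named. On the orbital side, the gap from the HOMO of partner A to the LUMO of partner B at B3LYP-D3(BJ)/def2-SVP, 6.1 eV, is smaller than the gap from the HOMO of partner B to the LUMO of partner A at B3LYP-D3(BJ)/def2-SVP, 9.5 eV. What does it cost to bend each partner into shape? The electronic distortion energy of partner A at B3LYP-D3(BJ)/def2-SVP in the gas phase, 16.5 kcal/mol, is smaller than that of partner B, 29.0 kcal/mol. Against this cost stands an electronic interaction energy of -35.1 kcal/mol between the two distorted partners at the transition state at B3LYP-D3(BJ)/def2-SVP in the gas phase. How high is the climb from the separated partners? The calculation arrives at a barrier that comes to 13.7 kcal/mol in electronic energy above the separated molecules at ωB97M-V/def2-TZVP//B3LYP-D3(BJ)/def2-SVP in the gas phase. Where does the step end? The two sides are separated by a -17.5 kcal/mol reaction energy in electronic energy between the separate, relaxed molecules of the two sides at ωB97M-V/def2-TZVP//B3LYP-D3(BJ)/def2-SVP in the gas phase.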